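Let us begin with what our forecaster had in front of it, and what it did not have. It saw the structures, the bonds that change, the level and the medium; of the calculation's numbers it saw none. So put yourself in its place and look at the same drawing.

Here is the reaction as drawn: `Fc1ccc([C:1]([CH:3]=[CH2:8])=[CH2:7])cc1.FC[CH:2]=[O:5]>>FC[C@H:2]1[CH2:7][C:1](c2ccc(F)cc2)=[CH:3][CH2:8][O:5]1`.

As drawn, from left to right, this step is a hetero-Diels-Alder reaction of a diene with a heterodienophile.

Partner A is `[CH2:8]=[CH:3][C:1](=[CH2:7])c1ccc(F)cc1`, which bears C1, C3, C7 and C8, and partner B is `[O:5]=[CH:2]CF`, which bears C2 and O5.

In partner A, C1 carries the fluorophenyl ring and is joined to C7 and C3, while C3 is joined to C8. C7 and C8 are the two ends of the diene. In partner B, C2 is the carbonyl carbon, joined to O5 and to the fluoromethyl group. Read the product and you find C7-C2 and C8-O5 as new bonds, closing a ring of six atoms. C1-C3 rises to a double bond, and C7-C1, C3-C8 and C2-O5 each drop to a single bond.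

What would you say from this alone? The forecaster reasoned that the aryl group would raise the diene's donor orbital and that the fluoromethyl group would lower the acceptor level somewhat. The forecaster thought that the largest orbital coefficients would sit on C7 and C2. It expected C7-C2 to be well advanced at the transition state. It reasoned that oxygen would be a poor partner for early bond formation, so C8-O5 should be considerably longer.

And the height of the barrier? The forecaster judged that an uncatalysed aldehyde and a diene would face an intrinsically demanding step. It expected the loss of translational and rotational entropy to add to the free energy cost. The forecaster guessed a barrier from those two costs. The forecaster concluded that one bond partly formed and the other still long would make the transition state central.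

Now open the calculation, and take the carbon-carbon bond to begin with. The optimised saddle point has a C7-C2 distance of 2.00 Å at the transition state.

The forecast of 2.05 Å for C7-C2 was 0.05 Å too long, which counts as a hit.

Now the carbon-oxygen bond. The same structure has a C8-O5 distance of 2.14 Å.

The forecast of 2.45 Å for C8-O5 was 0.31 Å too long.

For scale, compare a C7-C2 distance of 1.53 Å at the product end of the path and a C8-O5 distance of 1.41 Å.

How far have the bonds come at the saddle point? Charges are IAO charges and bond orders are Wiberg bond orders in the IAO basis, at B3LYP-D3(BJ)/def2-SVP. Along the diene frame you find a C1-C3 bond order of 1.33 at the transition state, a C7-C1 bond order of 1.36 and a C3-C8 bond order of 1.55. The carbonyl stands at a C2-O5 bond order of 1.44. The new bonds show a C7-C2 bond order of 0.49 and a C8-O5 bond order of 0.29. C7-C2 stands at 49% of its change in bond order, and C8-O5 stands at 30% of its change in bond order. The two forming bonds have made 40% of their change in bond order on average.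

The blind forecast that the transition state would be central does not hold: this is an early transition state.

Where does the charge go? Partner A has given up 0.24 e of charge at the transition state, and partner B has taken up 0.24 e of charge at the transition state. Look at single atoms: C8 carries a charge of -0.27 e on C8 at the reactant end of the path, then a charge of -0.14 e on C8 at the transition state. O5 shows a charge of -0.37 e on O5 at the reactant end of the path, then a charge of -0.47 e on O5 at the transition state.

Which pair of frontier orbitals lies closer? The gap from the HOMO of partner A to the LUMO of partner B at B3LYP-D3(BJ)/def2-SVP, 4.9 eV, is smaller than the gap from the HOMO of partner B to the LUMO of partner A at B3LYP-D3(BJ)/def2-SVP, 6.2 eV.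

That leaves the energies, so you need the convention for them. Unless something else is named, barriers are counted from the separated molecules and given in free energy (harmonic, 1 atm), in the gas phase, at ωB97M-V/def2-TZVP//B3LYP-D3(BJ)/def2-SVP. This step's numbers are for its exo transition state, which lies above the endo one.

Electronic energy comes first: the 22.4 kcal/mol of electronic energy to distort partner A, the 15.0 kcal/mol of electronic energy to distort partner B and the electronic interaction energy of -22.5 kcal/mol between them add up to the barrier of 14.9 kcal/mol in electronic energy above the separated molecules at B3LYP-D3(BJ)/def2-SVP in the gas phase.

The overall step comes to a -11.9 kcal/mol reaction energy at ωB97M-V/def2-TZVP//B3LYP-D3(BJ)/def2-SVP in the gas phase, in free energy (harmonic, 1 atm), between the separate, relaxed molecules of the two sides.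

And the climb itself? The calculation arrives at a 36.9 kcal/mol barrier at ωB97M-V/def2-TZVP//B3LYP-D3(BJ)/def2-SVP in the gas phase, in free energy (harmonic, 1 atm), above the separated molecules.

The blind forecast of 32.0 kcal/mol for the barrier in free energy (harmonic, 1 atm) above the separated molecules at ωB97M-V/def2-TZVP//B3LYP-D3(BJ)/def2-SVP in the gas phase was 4.9 kcal/mol too low.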